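In `CCOC[C@@:1]1([Cl:3])[N:9]=[N:4]1>>CCOC[C:1][Cl:3].[N:9]#[N:4]`, the bonds that have to be broken are C1-N9 and C1-N4, and the drawing shows no new bond between atoms that were apart. The step drawn here, read from left to right, is a loss of dinitrogen from a diazirine to a carbene.

The reactant `CCOCC1(Cl)N=N1` holds a three-membered ring, and that ring is the diazirine of the step. Its labelled form, `CCOC[C@@:1]1([Cl:3])[N:9]=[N:4]1`, names the members of the ring: C1 is its one carbon, N9 and N4 are its two nitrogens, and its three bonds are C1-N9, C1-N4 and N9-N4. As drawn, N9-N4 is a double bond, and C1-N9 and C1-N4 are single bonds. Neither nitrogen carries a hydrogen or a substituent: each is bonded to C1 and to the other nitrogen. C1 has four neighbours, namely N9, N4, the chlorine Cl3 and the methylene carbon of the side chain. That chain runs from the methylene carbon through an ether oxygen to an ethyl group. It carries no labels, and none of its bonds stands among those that change. The molecule is neutral, and no atom in it is drawn with a formal charge.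

With C1-N9 and C1-N4 broken, N9 and N4 depart as one molecule, `[N:9]#[N:4]`, in which N9-N4 is drawn as a triple bond. What is new in `CCOC[C:1][Cl:3]` is C1 with two neighbours, Cl3 and the methylene carbon, and no hydrogen. C1-Cl3 is drawn as a single bond on both sides of the arrow. One molecule stands on the left and two on the right. The drawing gives the connections at the two ends of the step; it does not say how the two carbon-nitrogen bonds part on the way.

B3LYP-D3(BJ)/def2-SVP for energies, geometries and harmonic frequencies alike, an ideal gas at 298.15 K and 1 atm; in this class one molecule passes through the saddle point, and barriers count from the reactant at its lowest located minimum. Added here are the changes in zero-point energy and thermal enthalpy and the entropy term, which is minus the temperature times the change in entropy. The barrier goes from 33.5 kcal/mol in electronic energy to 31.3 kcal/mol in free energy: by -2.2 kcal/mol. The entropy term alone comes to -0.1 kcal/mol: a single molecule keeps its translation and nearly all its rotation on the way to the saddle point. In the 53 reactions counted for this class the median correction is -2.1 kcal/mol, four in five from -2.8 kcal/mol to -1.3 kcal/mol; here it lies inside that range. What to try on a further reaction of the class: take off 2.1 kcal/mol, allow a margin of 0.8 kcal/mol; at least four cases in five stayed inside that. Here: 33.5 kcal/mol less 2.1 kcal/mol leaves 31.4 kcal/mol, against 31.3 kcal/mol computed: 0.1 kcal/mol apart, inside the margin.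

How often such an estimate holds was counted on some computed cases of the class; for further cases it may hold less often.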